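`FC(F)(F)/[CH:7]=[CH:5]/[CH:2]=[CH2:8].N#CCOC(=O)[CH:1]=[CH2:9]`

The bonds to be made are C8-C9 and C7-C1, and the step that makes them is drawn as `FC(F)(F)/[CH:7]=[CH:5]/[CH:2]=[CH2:8].N#CCOC(=O)[CH:1]=[CH2:9]>>N#CCOC(=O)[C@@H:1]1[C@@H:7](C(F)(F)F)[CH:5]=[CH:2][CH2:8][CH2:9]1`.

As drawn, from left to right, this step is a Diels-Alder reaction.

On the left stand two separate molecules. One is `[CH2:8]=[CH:2]/[CH:5]=[CH:7]/C(F)(F)F`, an open chain of four carbons, C8, C2, C5 and C7, with double bonds at C8-C2 and C5-C7 and a single bond at C2-C5. C8 is a methylene end. C7 carries one hydrogen and the trifluoromethyl group, and the chain is drawn trans across C5-C7. The other molecule is `[CH2:9]=[CH:1]C(=O)OCC#N`, with its double bond at C9-C1. C9 is a methylene end as well. C1 carries one hydrogen and an ester group: the carbonyl carbon is bonded directly to C1, and the single-bonded oxygen of the ester holds a methylene group that bears a cyano group.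

On the right stands one molecule, `N#CCOC(=O)[C@H:1]1[CH2:9][CH2:8][CH:2]=[CH:5][C@@H:7]1C(F)(F)F`, with a ring of six carbons that runs C1, C7, C5, C2, C8, C9 and back to C1. The new bond C8-C9 joins the two methylene ends. The new bond C7-C1 joins the carbon with the trifluoromethyl group to the carbon with the ester group, and these two groups stand on neighbouring ring atoms. No bond is drawn as breaking outright. What is gone is the double-bond character of three bonds: C8-C2, C5-C7 and C9-C1 each drops to a single bond. C2-C5 rises to a double bond, the one double bond of the ring. C1 and C7 are both drawn with a defined configuration.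

The two levels differ in how the energy is computed, not in the structures: the geometries are those of B3LYP-D3(BJ)/def2-SVP; by reaction energy is meant the difference between the separate, relaxed molecules of the two sides; all energies are electronic energies in the gas phase.

At B3LYP/def2-SVP this step's reaction energy is -38.1 kcal/mol; at B3LYP-D3(BJ)/def2-SVP it is -48.2 kcal/mol; that is a shift of -10.1 kcal/mol.

Within the class, over 4,069 counted steps, the median shift is -9.3 kcal/mol and eight of ten fall between -11.3 kcal/mol and -7.7 kcal/mol; among those counted, this step lies inside that span.

For a further step in this class, the reaction energy at B3LYP-D3(BJ)/def2-SVP is estimated as the one at B3LYP/def2-SVP less 9.3 kcal/mol, usually to within 2.0 kcal/mol (how far that span reaches from its median); that margin is on the change of level alone.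

This step by the rule: -38.1 kcal/mol less 9.3 kcal/mol comes to -47.4 kcal/mol; the value computed at B3LYP-D3(BJ)/def2-SVP is -48.2 kcal/mol, a gap of 0.8 kcal/mol, inside the margin.

How often such an estimate holds was counted on some computed cases of the class; for further cases it may hold less often.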